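`C[N+:3]([CH-:5][C:1](CC#N)=[CH2:6])=[CH2:8]>>C[N:3]1[CH:5]=[C:1](CC#N)[CH2:6][CH2:8]1`

`CC(C)(C)O[C:1](=[CH2:6])[CH-:5][N+:3](C)=[CH2:8]>>CC(C)(C)O[C:1]1=[CH:5][N:3](C)[CH2:8][CH2:6]1`

One class holds both reactions shown: taken from left to right as drawn, either one is a 1,5-electrocyclisation of a C-vinyl azomethine ylide.

One change separates the two: the group on C1. In the cyanomethyl member it is a methylene carbon carrying a cyano group; in the tert-butoxy member it is an oxygen carrying a tert-butyl group. Left-hand side, each member: an open chain with a formal positive charge on N3 and a formal negative charge on C5. C5 links N3 to C1, N3 is double-bonded to the methylene end C8, and C1 is double-bonded to the methylene end C6. Right-hand side, each member: a neutral five-membered ring with one carbon-carbon double bond. Going round it: N3, C5, C1, C6, C8, back to N3. C8-C6 forms and closes the ring. C5-C1 rises to a double bond. C1-C6 drops to a single bond, and N3-C8 drops to a single bond. No pair of atoms bonded on the left-hand side comes apart on the right-hand side, and both formal charges are gone. The changed group sits directly on C1 on each side: on an atom whose bonds change, and next to C5 and C6.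

For both members the reaction energy is taken between the reactant and the product, each at its lowest located minimum, right-hand side less left-hand side; the reaction energies compared are electronic ones, from the single level B3LYP-D3(BJ)/def2-SVP; the same structures, those optimised in the gas phase, are used in both media; reaction energies are ranked with their signs, the more negative being the lower, and not ranked at 1.0 kcal/mol or less apart.

The reaction energies in the gas phase are -38.7 kcal/mol (the cyanomethyl member) and -35.6 kcal/mol (the tert-butoxy member): a difference of 3.1 kcal/mol, and the cyanomethyl member lies lower.

The cyanomethyl member's reaction energy in a conductor-like polarizable continuum model of toluene amounts to -37.5 kcal/mol, the tert-butoxy member's to -34.6 kcal/mol; the cyanomethyl member's reaction energy is the lower of the two, by 2.9 kcal/mol.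

The difference, the tert-butoxy member's reaction energy less the cyanomethyl member's, is itself a reaction energy: that of a formal exchange, the tert-butoxy member's reaction run forwards and the cyanomethyl member's run backwards.

The shifts from the gas phase to the conductor-like model of toluene are +1.2 kcal/mol (the cyanomethyl member) and +1.0 kcal/mol (the tert-butoxy member); the difference reads +3.1 kcal/mol in the gas phase and +2.9 kcal/mol in the conductor-like model of toluene and so changes by 0.2 kcal/mol.

Within the class (122 counted pairs from 78 reactions), by size, reaction energies shift by 0.9 kcal/mol in the median and differences change by 0.4 kcal/mol; eight in ten differences change by no more than 0.7 kcal/mol; a lower member can be named in the gas phase in 107 pairs: in the conductor-like model of toluene the same member is lower in 100, the other in none, and the call is too close in 7; this pair is part of that count.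

If a further pair from the class is to be judged, the difference in the gas phase serves as the estimate in the conductor-like model of toluene, to within 0.7 kcal/mol eight times out of ten; of the 107 ranked pairs the ranking survives in 100; the 0.4 kcal/mol of a difference compares with 0.9 kcal/mol for a reaction energy on its own: at least double; whether the continuum model is right in itself, these counts do not say.

This pair's own difference changes by 0.2 kcal/mol between the two settings, within the rule's 0.7 kcal/mol; in the gas phase as in the conductor-like model of toluene, the lower reaction energy belongs to the cyanomethyl member.

How often such an estimate holds was counted on some computed cases of the class; for further cases it may hold less often.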